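What can be read off the drawing before any energy is asked for? In `C[S@+:5](Cc1ccccc1)[CH3:1]` the sulfur S5 carries a formal positive charge and three carbon groups: the methyl carbon C1, a second methyl group, and a benzyl group whose methylene links S5 to a phenyl ring. C1 itself bears only hydrogens beside S5. The partner is the bare anion `[Br-:8]`. In the step Br8-C1 forms and C1-S5 breaks, which leaves two neutral molecules, `CBr` and `CSCc1ccccc1`.

How high would one place the saddle point from this alone? The forecaster reasoned that an open methyl carbon, a polarizable and weakly basic anion and a neutral departing sulfide should give a moderate climb. It reasoned that the polar medium would stabilise the free anion, and that the saddle point with its spread-out charge would keep only part of this. For the energy of the whole step, the forecaster argued that the medium should favour the charged side considerably. The forecaster thought the new bond to bromine somewhat weaker than the bond given up, yet it expected the relief of the charge on sulfur to leave the products below the starting pair.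

Before any number can be weighed, its convention has to be known: energies are given in electronic energy at ωB97M-V/def2-TZVP//B3LYP-D3(BJ)/ma-def2-SVP (with p functions on hydrogen) in a conductor-like polarizable continuum model of acetonitrile, unless something else is named, and a barrier is counted from the separated molecules; the geometries were optimised in that medium too. For the climb to the saddle point, the calculation gives a barrier in electronic energy above the separated molecules at ωB97M-V/def2-TZVP//B3LYP-D3(BJ)/ma-def2-SVP (with p functions on hydrogen) in a conductor-like polarizable continuum model of acetonitrile that comes to 24.5 kcal/mol. The blind forecast of 17.0 kcal/mol for the barrier in electronic energy above the separated molecules at ωB97M-V/def2-TZVP//B3LYP-D3(BJ)/ma-def2-SVP (with p functions on hydrogen) in a conductor-like polarizable continuum model of acetonitrile was 7.5 kcal/mol too low. On the balance between the two sides, the blind forecast of -10.0 kcal/mol for the reaction energy in electronic energy between the separate, relaxed molecules of the two sides at ωB97M-V/def2-TZVP//B3LYP-D3(BJ)/ma-def2-SVP (with p functions on hydrogen) in a conductor-like polarizable continuum model of acetonitrile was 18.2 kcal/mol too low.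

Is that figure the only honest one for this saddle point? The kind of energy has to be settled next. As a start, going from electronic energy to electronic energy with zero-point energy at B3LYP-D3(BJ)/ma-def2-SVP (with p functions on hydrogen) in a conductor-like polarizable continuum model of acetonitrile lowers the barrier, counted from the separated molecules, by 1.1 kcal/mol. With the thermal terms included, the same saddle point has a barrier in enthalpy above the separated molecules at ωB97M-V/def2-TZVP//B3LYP-D3(BJ)/ma-def2-SVP (with p functions on hydrogen) in a conductor-like polarizable continuum model of acetonitrile that comes to 23.4 kcal/mol. The free energy comes next, and here going from electronic energy to free energy (harmonic, 1 atm) at B3LYP-D3(BJ)/ma-def2-SVP (with p functions on hydrogen) in a conductor-like polarizable continuum model of acetonitrile raises the barrier, counted from the separated molecules, by 5.4 kcal/mol. How are the softest vibrations handled? Treated the other way, they lead to a barrier in free energy (low modes after Grimme, 1 atm) above the separated molecules at ωB97M-V/def2-TZVP//B3LYP-D3(BJ)/ma-def2-SVP (with p functions on hydrogen) in a conductor-like polarizable continuum model of acetonitrile that comes to 30.6 kcal/mol.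

Does the number depend on who evaluates the same geometries? Side by side, with the saddle point and the minima on both sides kept as optimised at B3LYP-D3(BJ)/ma-def2-SVP (with p functions on hydrogen), the barrier in electronic energy above the separated molecules in a conductor-like polarizable continuum model of acetonitrile comes to 20.0 kcal/mol at B3LYP-D3(BJ)/ma-def2-SVP (with p functions on hydrogen), 24.2 kcal/mol at M06-2X/def2-TZVP, 22.6 kcal/mol at PBE0-D3(BJ)/def2-TZVP and 24.5 kcal/mol at ωB97M-V/def2-TZVP.

One question remains, that of the reference concentration. The standard state of a free energy for dissolved species is the agreed concentration at which every species is counted, in place of the pressure agreed for a gas. Referred to that concentration, the step shows a barrier in free energy (harmonic, 1 M) above the separated molecules at ωB97M-V/def2-TZVP//B3LYP-D3(BJ)/ma-def2-SVP (with p functions on hydrogen) in a conductor-like polarizable continuum model of acetonitrile that comes to 28.0 kcal/mol.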